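Here is the step in front of me: `CC[C:2](=O)[N:4](C)/[CH:1]=[N:3]/c1cccnc1>>CC[C:2](=O)[N:3](c1cccnc1)/[CH:1]=[N:4]/C`. As drawn, from left to right, this step is a 1,3-shift of an acyl group between the two nitrogens of an amidine.

The forecaster thought of a slide of the acyl group across the nitrogen-carbon-nitrogen unit. The forecaster pictured one concerted move with both nitrogens half-bonded to the acyl carbon.

I stop and read the drawing myself. C2 is the carbonyl carbon of a propanoyl group. It is bonded to N4 on the left side. N4 carries a methyl group. N3 carries the pyridine ring. C1 stands between the two nitrogens and bears one hydrogen. That settles the bookkeeping. C2-N3 forms. C2-N4 breaks. C1-N3 drops to a single bond. N4-C1 rises to a double bond.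

Now the cost, as the forecaster saw it. The forecaster reasoned that N3 would be a weak nucleophile because its lone pair would be tied up with the pyridine ring and the amidine, but was mistaken about the amidine: this imine lone pair lies in the plane of that unit, outside its π system. The forecaster argued that N4 would hold the acyl group tightly because its lone pair should be donated into the carbonyl. On that reasoning, both effects should push the barrier up. The carbonyl carbon should also lose its planar conjugation with the departing nitrogen. The forecaster judged that these costs would all add to the barrier.

Then the geometry. The forecaster expected two long partial bonds of similar length at C2 because the step should be close to thermoneutral. The forecaster reasoned that the forming bond should be slightly shorter than the breaking bond because it would go to the less nucleophilic aryl nitrogen. The forecaster concluded that the transition state would lie midway between the two ends and count as central.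

Those are the commitments. I write them down and turn to the calculation.

Here the level is ωB97X-D/def2-TZVP//B3LYP-D3(BJ)/def2-SVP in the gas phase, energies are told in enthalpy and a barrier is measured from the minimum at the reactant end of the path, save where something else is named. My first question is how high the climb is. In the calculation, one set of structures, the saddle point and the minima on both sides as optimised at B3LYP-D3(BJ)/def2-SVP, gives a barrier in enthalpy above the minimum at the reactant end of the path in the gas phase of 34.3 kcal/mol at B3LYP-D3(BJ)/def2-SVP, 36.7 kcal/mol at M06-2X/6-311+G(d,p), 32.8 kcal/mol at PBE0-D3(BJ)/def2-TZVP, 34.6 kcal/mol at ωB97X-D/6-311+G(d,p) and 34.8 kcal/mol at ωB97X-D/def2-TZVP. The blind forecast of 31.0 kcal/mol for the barrier in enthalpy above the minimum at the reactant end of the path at ωB97X-D/def2-TZVP//B3LYP-D3(BJ)/def2-SVP in the gas phase lies 3.8 kcal/mol under the calculated value.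

I compare the two ends next. The step carries a reaction energy of 6.4 kcal/mol between the minima at the two ends of the path, in enthalpy at ωB97X-D/def2-TZVP//B3LYP-D3(BJ)/def2-SVP in the gas phase. At this level and between these minima, the step is more uphill than the nearly thermoneutral one the forecaster expected.

Now the two bonds at C2. I begin with the forming bond. The product end holds C2-N3 measuring 1.42 Å at the product end of the path. The transition state holds C2-N3 measuring 1.76 Å at the transition state. The forecast of 1.90 Å for C2-N3 is 0.14 Å longer than the calculated value and counts as a hit.

I take the breaking bond the same way. The reactant end holds C2-N4 measuring 1.42 Å at the reactant end of the path. The transition state holds C2-N4 measuring 1.79 Å at the transition state. The forecast of 2.00 Å for C2-N4 is 0.21 Å longer than the calculated value.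

What does the motion over the saddle look like? The transition state has a single imaginary frequency of 304i cm-1. C2-N3 makes up 38% of the stretching of the two forming and breaking bonds in the imaginary mode, and C2-N4 makes up 62% of the stretching of the two forming and breaking bonds in the imaginary mode.

Next I look at the electrons. Charges are IAO charges and bond orders are Wiberg bond orders in the IAO basis, at B3LYP-D3(BJ)/def2-SVP. The two bonds of the amidine unit come first, and the transition state has a C1-N3 bond order of 1.37 at the transition state and an N4-C1 bond order of 1.52.

I check the atoms one by one. For N3 I read -0.32 e on N3 at the reactant end of the path and -0.23 e on N3 at the transition state. For N4 I read -0.15 e on N4 at the reactant end of the path and -0.23 e on N4 at the transition state. For C2 I read 0.43 e on C2 at the reactant end of the path and 0.45 e on C2 at the transition state.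

One question remains: how far along the path does the saddle stand? The transition state has a C2-N3 bond order of 0.55 and a C2-N4 bond order of 0.52. C2-N3 has covered 51% of the way to its product bond order, and C2-N4 has covered 53% of the way to its product bond order. The two forming and breaking bonds have made 52% of their change in bond order on average. The blind forecast that the transition state would be central holds: the saddle point is central.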